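On the left of `CS[C:3](=[S:2])[O:7][C:5]1([CH3:9])CCCC1>>CS[C:3]([SH:2])=[O:7].C1CC[C:5](=[CH2:9])C1`, C3 carries a methylsulfanyl group, the doubly bonded sulfur S2 and the oxygen O7. O7 links C3 to C5, a carbon of the cyclopentane ring that also bears the methyl carbon C9, and H9 is one of the three hydrogens on C9. C5 carries no hydrogen as drawn.

The step drawn here, read from left to right, is a Chugaev elimination.

The left side is one molecule, the dithiocarbonate ester `CS[C:3](=[S:2])[O:7][C:5]1([CH3:9])CCCC1`, in which O7 joins the thiocarbonyl carbon C3 to the ring. The right side holds two molecules. One is `CS[C:3](=[O:7])[SH:2]`, where C3 bears the methylsulfanyl group, a doubly bonded O7 and S2, and S2 bears the former H9. The other is `[CH2:9]=[C:5]1CCCC1`, methylenecyclopentane, with C9 as a methylene end on the ring carbon C5. H9 passes from C9 to S2: the H9-S2 bond forms and the H9-C9 bond breaks. The C5-O7 bond also breaks, and this is where the two product molecules part. C9-C5 rises to a double bond, O7-C3 rises to a double bond, and C3-S2 drops to a single bond. At the transition state, H9, S2, C3, O7, C5 and C9 form a ring of six atoms.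

The two levels differ in how the energy is computed, not in the structures: the geometries are those of B3LYP-D3(BJ)/def2-SVP; each reaction energy is taken between the separate, relaxed molecules of the two sides; the comparison is of electronic energies in the gas phase. The reaction energy of this step is 16.7 kcal/mol at B3LYP-D3(BJ)/def2-SVP, 10.7 kcal/mol at B3LYP-D3(BJ)/def2-TZVP; that is a shift of -6.0 kcal/mol. In this class, with 148 steps counted, shifts run from -7.3 kcal/mol to -5.0 kcal/mol in eight cases of ten, with a median of -5.9 kcal/mol; this step, one of those counted, lies inside that span. Given a further step of the class, its reaction energy at B3LYP-D3(BJ)/def2-SVP less 5.9 kcal/mol stands for the one at B3LYP-D3(BJ)/def2-TZVP, usually to within 1.4 kcal/mol, as far as that span reaches from the median; that margin is on the change of level alone. On this step: 16.7 kcal/mol less 5.9 kcal/mol gives 10.8 kcal/mol; at B3LYP-D3(BJ)/def2-TZVP the calculation gives 10.7 kcal/mol; the difference, 0.1 kcal/mol, is inside the margin.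

How often such an estimate holds was counted on some computed cases of the class; for further cases it may hold less often.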